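Two bonds have to be made in `N#CC[N:3]=[N+:7]=[N-:8].C[C:9]#[C:5]c1ccccn1>>C[c:9]1[n:3](CC#N)[n:7][n:8][c:5]1-c1ccccn1`: N3-C9 and N8-C5. Nothing drawn has to break outright, though N7-N8 and C9-C5 both end up inside the product's ring. On the left, N3 carries the methylene with the cyano group, and N8 is the other end of the azide chain. On the alkyne, C9 carries the methyl group and C5 carries the pyridine ring. So N3 has to reach C9, and N8 has to reach C5. That pairing places the methyl-bearing carbon next to the nitrogen with the cyano arm, and the pyridine-bearing carbon next to N8. The product has a five-membered ring of three nitrogens and two carbons.

As drawn, from left to right, this step is a 1,3-dipolar cycloaddition of an azide to an alkyne.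

I make molecules and do not compute them, so my questions are plain ones. How high is the barrier to joining these two molecules? If I quote that barrier at a group meeting, which level do I have to name beside it, and how far does the figure differ if I name another? And what becomes of the energy between the two sides of the equation?

The saddle point and the minima on both sides were optimised at B3LYP-D3(BJ)/def2-SVP, and every other level here is a single point on those geometries.

Unless something else is named, barriers are counted from the separated molecules and given in electronic energy, in the gas phase, at B3LYP-D3(BJ)/def2-SVP.

On the geometry's own level, the step carries a barrier of 14.1 kcal/mol in electronic energy above the separated molecules at B3LYP-D3(BJ)/def2-SVP in the gas phase. Across the whole step from left to right stands a reaction energy of -79.2 kcal/mol in electronic energy between the separate, relaxed molecules of the two sides at B3LYP-D3(BJ)/def2-SVP in the gas phase.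

Next comes a level with another functional on the same basis set. The same saddle point now carries a barrier of 18.4 kcal/mol in electronic energy above the separated molecules at ωB97X-D/def2-SVP//B3LYP-D3(BJ)/def2-SVP in the gas phase. The whole step comes with a reaction energy of -86.1 kcal/mol in electronic energy between the separate, relaxed molecules of the two sides at ωB97X-D/def2-SVP//B3LYP-D3(BJ)/def2-SVP in the gas phase. In electronic energy in the gas phase, the change from B3LYP-D3(BJ)/def2-SVP to ωB97X-D/def2-SVP//B3LYP-D3(BJ)/def2-SVP raises the barrier, counted from the separated molecules, by 4.3 kcal/mol.

Then comes that same functional on another basis set. Here the saddle point carries a barrier of 19.6 kcal/mol in electronic energy above the separated molecules at ωB97X-D/6-311+G(d,p)//B3LYP-D3(BJ)/def2-SVP in the gas phase. The whole step comes with a reaction energy of -79.4 kcal/mol in electronic energy between the separate, relaxed molecules of the two sides at ωB97X-D/6-311+G(d,p)//B3LYP-D3(BJ)/def2-SVP in the gas phase. In electronic energy in the gas phase, the change from B3LYP-D3(BJ)/def2-SVP to ωB97X-D/6-311+G(d,p)//B3LYP-D3(BJ)/def2-SVP raises the barrier, counted from the separated molecules, by 5.5 kcal/mol.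

The final level has another functional and another basis set again. On the same structures, the saddle point carries a barrier of 18.6 kcal/mol in electronic energy above the separated molecules at M06-2X/6-31G(d)//B3LYP-D3(BJ)/def2-SVP in the gas phase. The whole step comes with a reaction energy of -83.3 kcal/mol in electronic energy between the separate, relaxed molecules of the two sides at M06-2X/6-31G(d)//B3LYP-D3(BJ)/def2-SVP in the gas phase. In electronic energy in the gas phase, the change from B3LYP-D3(BJ)/def2-SVP to M06-2X/6-31G(d)//B3LYP-D3(BJ)/def2-SVP raises the barrier, counted from the separated molecules, by 4.5 kcal/mol.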